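Notes to self, drawn structures first. The reaction: `CC(=O)Nc1ccc(S(=O)(=O)Nc2nnc(C[OH:4])s2)cc1.Cn1cc[n+:6]([C:9](C)=O)c1.CC(C)C(=O)[O-:1]>>CC(=O)Nc1ccc(S(=O)(=O)Nc2nnc(C[O:4][C:9](C)=O)s2)cc1.CC(C)C(=O)[OH:1].Cn1cc[n:6]c1`. On the left stand three partners: the substrate `CC(=O)Nc1ccc(S(=O)(=O)Nc2nnc(C[OH:4])s2)cc1`, the acetyl methylimidazolium `C[C:9](=O)[n+:6]1ccn(C)c1` and the isobutyrate `CC(C)C(=O)[O-:1]`. The substrate's hydroxymethyl group hangs on a five-membered ring with two nitrogens and one sulfur. Its hydroxyl oxygen is O4, and that oxygen carries H4. In the cation, C9 is the carbonyl carbon of the acetyl group, bonded to ring nitrogen N6, and N6 bears the positive charge as drawn. The anion has its negative charge on O1. Reading across the arrow: O4-C9 forms, H4-O1 forms, C9-N6 breaks, O4-H4 breaks. The right side has the acetate ester of the substrate, the neutral acid and the neutral methylimidazole, with both charges gone. The change drawn is an acyl transfer from an acyl imidazolium ion to an alcohol, with a carboxylate taking the proton.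

The forecaster had the drawings, the changing bonds, the method and the questions, but no number. It pictured the three partners as one tightly bound ion pair. The forecaster reasoned that the acetyl carbon on a cationic ring should be a very strong electrophile with an excellent leaving group. It reasoned that a bare carboxylate should be a strong base in the gas phase. The forecaster inferred that these two features should keep the barrier down. It expected the main costs to lie in reorganising the ion pair and bending the acetyl group. It expected the electron-poor ring to make O4 a little less nucleophilic and H4 more acidic.

The forecaster then turned to the geometry. It reasoned that the alcohol would be much less acidic than a carboxylic acid. It reasoned that the proton should move substantially only once O4 had begun bonding to C9, since that bonding would make the hydroxyl group far more acidic. The forecaster expected O4-C9 to be partly formed at the transition state and longer than a finished single bond. It expected the proton to be close to shared but past the midpoint, on the side of O1.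

Now the calculation. The scale is gas-phase electronic energy, from the path's first minimum; at the start of the path the molecules form a single complex. The geometries and energies come from the neural network potential OrbMol v2. The potential was built to copy ωB97M-V with def2-TZVPD. A small network taught on like steps at the potential's target DFT level corrected each electronic energy.

How high is it? The step comes with a 9.1 kcal/mol barrier, and the blind guess of 13.0 kcal/mol for the barrier lies 3.9 kcal/mol over the calculated value. The whole step carries a -13.0 kcal/mol reaction energy, between the minima at either end, where the products remain together as one complex. Only one starting arrangement and conformer of the partners was followed.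

On to the bonds. GFN2-xTB supplied the bond orders, of Wiberg's kind. The leaving side has a C9-N6 separation of 1.46 Å in the path's first minimum. Next to it stands C9-N6 at 1.50 Å at the transition state, with a C9-N6 bond order of 0.85. The hydroxyl side has an O4-H4 length of 1.00 Å at the path's reactant end. Beside that comes O4-H4 at 1.25 Å in the transition state, with an O4-H4 bond order of 0.35.

The bonds that form have an O4-C9 bond order of 0.29 and an H4-O1 bond order of 0.49. For the new carbon-oxygen bond, the reference is O4-C9 at 1.37 Å at the end of the path. Set beside it is O4-C9 at 2.01 Å at the transition state, and the forecast of 1.75 Å for O4-C9 is 0.26 Å shorter than the calculated value. The acid on the right shows H4-O1 at 0.98 Å at the path's end. Against that stands H4-O1 at 1.16 Å at the saddle, and the forecast of 1.15 Å for H4-O1 is 0.01 Å shorter than the calculated value. Electronic energies contain no zero-point energy, while a hydrogen moves in this step. The path ends with the imidazole off the carbon, and a shallow adduct in between cannot be ruled out at the reference level.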